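`C=C/[CH:4]=[N+:2](/C)[O-:5].FC(F)(F)[C:7]#[CH:9]`

The bonds to be made are C4-C7 and O5-C9, and the reaction as drawn is `C=C/[CH:4]=[N+:2](/C)[O-:5].FC(F)(F)[C:7]#[CH:9]>>C=C[C@H:4]1[N:2](C)[O:5][CH:9]=[C:7]1C(F)(F)F`. The step drawn here, read from left to right, is a 1,3-dipolar cycloaddition of a nitrone to an alkyne. One molecule is the nitrone: C4 carries one hydrogen and a vinyl group and is double-bonded to N2, N2 carries a methyl group and a positive formal charge, and O5, singly bonded to N2, carries the negative formal charge. The other molecule is a terminal alkyne, trifluoropropyne. Its C7 carries the trifluoromethyl group, and its C9 carries one hydrogen. C4-N2 drops to a single bond. C7-C9 is a triple bond in the alkyne and a double bond in the product. Both formal charges are gone in the product, a neutral five-membered ring of C4, N2, O5, C9 and C7. In that ring C4 is a stereocentre, with its hydrogen, its vinyl group, N2 and C7 as its four neighbours, and the product is drawn as one mirror form. As its zero a barrier has the separated molecules; every structure stays as optimised in the gas phase; a solvent model changes the energy alone; all barriers rest on electronic energies from B3LYP-D3(BJ)/def2-SVP. This step has a barrier of 4.6 kcal/mol in the gas phase and one of 7.9 kcal/mol in a conductor-like polarizable continuum model of acetonitrile; that makes a shift of +3.3 kcal/mol. Across the 473 steps counted in this class, the median shift of the barrier is +3.8 kcal/mol; eight of ten lie between +2.3 kcal/mol and +5.1 kcal/mol; this step, itself counted, lies within that span. For a further step that belongs to this class, the class's rule gives that step's barrier in the conductor-like model of acetonitrile as the one in the gas phase plus 3.8 kcal/mol; the margin on that is 1.5 kcal/mol, the farthest that the span runs from its median; such a margin leaves the continuum model's own error aside. Carried out on this step, the rule gives 4.6 kcal/mol plus 3.8 kcal/mol, that is 8.4 kcal/mol, while the conductor-like model of acetonitrile gives 7.9 kcal/mol, a distance of 0.5 kcal/mol, inside the margin; without the 3.8 kcal/mol of the rule the gap is 3.3 kcal/mol.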